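`FC(F)(F)[S@:1]([S:2][CH3:3])=[O:7]`

What does this thiosulfinate split into, and which bonds change on the way?

Start with the ring of five atoms in which the bonds change: S1, S2, C3, H3 and O7. The reaction as drawn is `FC(F)(F)[S@:1]([S:2][CH3:3])=[O:7]>>[CH2:3]=[S:2].FC(F)(F)[S:1][OH:7]`. As drawn, from left to right, this step is a syn elimination of a thiosulfinate over five centres, giving a thiocarbonyl compound and a sulfenic acid.

On the left stands one molecule, `[CH3:3][S:2][S@:1](=[O:7])C(F)(F)F`. Its sulfur S1 carries O7 and the trifluoromethyl group, and it is drawn as a stereocentre. S2 links S1 to C3, a methyl carbon, and H3 is one of that methyl group's three hydrogens. On the right stand two molecules. One is the thiocarbonyl compound `[CH2:3]=[S:2]`, with C3 as its methylene end and S2 as its sulfur. The other is the sulfenic acid `[OH:7][S:1]C(F)(F)F`, in which S1 is joined to O7 and O7 ends in H3. One bond is new on the product side: H3-O7 forms. Two bonds are gone: H3-C3 breaks and S2-S1 breaks. C3-S2 rises to a double bond, and S1-O7 drops to a single bond.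

Both reaction energies are differences between the separate, relaxed molecules of the two sides, product side less reactant side; throughout this class one molecule becomes two; the level is B3LYP-D3(BJ)/def2-SVP in the gas phase, for geometries and harmonic frequencies too. For this step the calculation gives a reaction energy of 16.6 kcal/mol in electronic energy and of 14.0 kcal/mol with zero-point energy: its correction is -2.6 kcal/mol. Splitting one molecule into two turns some vibrations into free motion; each vibration holds zero-point energy even at absolute zero, and the product side carries less of that energy. For the 8,144 computed steps of whatever class in which one molecule becomes two, the largest with 24 non-hydrogen atoms, the corrections centre on a median of -3.8 kcal/mol, with four in five between -5.0 kcal/mol and -2.4 kcal/mol; so a step of no known class is estimated by its electronic reaction energy less 3.8 kcal/mol, with 1.4 kcal/mol as the margin. Among 83 counted steps of this class the median correction is -2.5 kcal/mol; -2.8 kcal/mol to -2.0 kcal/mol holds four in five; the step told here stands inside that range. For a further step of the class: take 2.5 kcal/mol off its electronic reaction energy to obtain the one with zero-point energy; margin 0.5 kcal/mol, as far as that range reaches from the median; such a margin covers the correction alone and says nothing of how accurate either reaction energy is. The coarser rule, worked on this step, gives 12.8 kcal/mol where the calculation has 14.0 kcal/mol: 1.2 kcal/mol apart, inside the coarser rule's margin of 1.4 kcal/mol. By the class's median, 16.6 kcal/mol less 2.5 kcal/mol, the estimate for this step is 14.1 kcal/mol: a gap of 0.1 kcal/mol to the computed 14.0 kcal/mol, inside the class's margin of 0.5 kcal/mol; on this step the class's rule is the closer of the two.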